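The reaction as drawn, `C[NH:1][CH2:3]/[N:5]=[CH:7]\N>>C[NH:1][C@@H:7](N)[N:5]=[CH2:3]`, has a methylamino group on C3 and an amino group on C7. A carbon-nitrogen bond forms, a carbon-nitrogen bond breaks, a carbon-nitrogen single bond becomes a double bond and a carbon-nitrogen double bond becomes a single bond: this pattern the step shares with the other members of its class, steps that start from one molecule, all from a public data set, all recomputed alike. For the class it counts which bonds change and which of them share an atom, nothing else in the molecule; no member has more than 10 non-hydrogen atoms.

What kind of molecule is the reactant? It is one open chain of six non-hydrogen atoms, with carbon and nitrogen in turn along it. N1 carries a methyl group and one hydrogen. C3 is a methylene carbon between N1 and N5. N5 bears no hydrogen and is double bonded to C7, which carries one hydrogen and the amino group.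

Which bonds change, and between which atoms? The methylamino group passes from C3 to C7: C3-N1 breaks and N1-C7 forms. C7-N5 drops to a single bond, and C3-N5 rises to a double bond.

Which atoms make up the saddle point's ring? N1, C3, N5 and C7, the reacting atoms, form a ring of four atoms there.

What is new in the product? C3 is now a methylene end. C7 now bears hydrogen, the amino group, the methylamino group through N1, and N5, and it is a stereocentre.

Electronic energies in the gas phase, barriers from the minimum at the reactant end of the path; both levels on geometries from B3LYP-D3(BJ)/def2-SVP.

This step's barrier reads 65.6 kcal/mol at M06-2X/def2-TZVP and 64.2 kcal/mol at ωB97M-V/def2-TZVP, a move by -1.4 kcal/mol. Over 116 steps of the class, computed alike, that change has a median of -1.6 kcal/mol; its middle eight tenths run from -2.4 kcal/mol to -0.6 kcal/mol: this step lies inside that span. For a next step computed alike expect the barrier at ωB97M-V/def2-TZVP within 1.0 kcal/mol of its barrier at M06-2X/def2-TZVP plus the class's median: of the steps counted, eight of ten or more bear that out. If nothing is added, this step's barrier at M06-2X/def2-TZVP is 1.4 kcal/mol off the one at ωB97M-V/def2-TZVP; the sum with the median, 64.0 kcal/mol, is 0.2 kcal/mol off, within the allowance. This step is itself among the 116 steps counted.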